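The bonds to make in `CC(C)(C)[C:6]#[N+:4][S-:2].FC(F)(F)[C:3]#[CH:7]>>CC(C)(C)[c:6]1[n:4][s:2][cH:7][c:3]1C(F)(F)F` are C6-C3 and S2-C7, while C6-N4 and C3-C7, drawn as triple bonds on the left, stay on as ring bonds on the right. Nothing has to come off either molecule. The tert-butyl group stays on C6, the trifluoromethyl group stays on C3, and the hydrogen stays on C7. S2 and N4 remain joined, so the atoms C6, N4, S2, C7 and C3 close into a five-membered ring. As drawn, from left to right, this step is a 1,3-dipolar cycloaddition of a nitrile sulfide to an alkyne.

Anyone planning to make this ring from these two molecules wants a number for the barrier, and a number always comes from some chosen method. The saddle point and the minima on both sides were optimised once, at B3LYP-D3(BJ)/def2-SVP, and every other level here is a single point on those geometries. Energies are given in electronic energy at B3LYP-D3(BJ)/def2-SVP in the gas phase, unless something else is named, and a barrier is counted from the separated molecules. What happens to the barrier for this pair when only the basis set changes? What happens when the functional changes? How high is the barrier at each level, and what is the reaction energy at each?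

Begin with the level that keeps the functional and changes the basis set. In electronic energy in the gas phase, the change from B3LYP-D3(BJ)/def2-SVP to B3LYP-D3(BJ)/6-31G(d)//B3LYP-D3(BJ)/def2-SVP moves the barrier, counted from the separated molecules, by 0.7 kcal/mol, which counts as about the same. Now keep that basis set and change the functional. In electronic energy in the gas phase, the change from B3LYP-D3(BJ)/def2-SVP to M06-2X/6-31G(d)//B3LYP-D3(BJ)/def2-SVP raises the barrier, counted from the separated molecules, by 4.9 kcal/mol. Next, stay with this new functional and change the basis set. In electronic energy in the gas phase, the change from B3LYP-D3(BJ)/def2-SVP to M06-2X/def2-TZVP//B3LYP-D3(BJ)/def2-SVP raises the barrier, counted from the separated molecules, by 7.1 kcal/mol. One more functional remains, on that same basis set. In electronic energy in the gas phase, the change from B3LYP-D3(BJ)/def2-SVP to PBE0-D3(BJ)/def2-TZVP//B3LYP-D3(BJ)/def2-SVP raises the barrier, counted from the separated molecules, by 3.4 kcal/mol.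

Now the barriers themselves, in the same order, headed by the level of the geometries. The barrier in electronic energy above the separated molecules in the gas phase, always with the saddle point and the minima on both sides as optimised at B3LYP-D3(BJ)/def2-SVP, comes to 2.4 kcal/mol at B3LYP-D3(BJ)/def2-SVP, 3.1 kcal/mol at B3LYP-D3(BJ)/6-31G(d), 7.3 kcal/mol at M06-2X/6-31G(d), 9.5 kcal/mol at M06-2X/def2-TZVP and 5.8 kcal/mol at PBE0-D3(BJ)/def2-TZVP.

The product side gets the same treatment, again in the same order. The step comes with a -85.2 kcal/mol reaction energy in electronic energy between the separate, relaxed molecules of the two sides at B3LYP-D3(BJ)/def2-SVP in the gas phase. Next in line stands a -84.8 kcal/mol reaction energy in electronic energy between the separate, relaxed molecules of the two sides at B3LYP-D3(BJ)/6-31G(d)//B3LYP-D3(BJ)/def2-SVP in the gas phase. The third entry is a -87.0 kcal/mol reaction energy in electronic energy between the separate, relaxed molecules of the two sides at M06-2X/6-31G(d)//B3LYP-D3(BJ)/def2-SVP in the gas phase. Then comes a -83.1 kcal/mol reaction energy in electronic energy between the separate, relaxed molecules of the two sides at M06-2X/def2-TZVP//B3LYP-D3(BJ)/def2-SVP in the gas phase. The list closes with a -91.9 kcal/mol reaction energy in electronic energy between the separate, relaxed molecules of the two sides at PBE0-D3(BJ)/def2-TZVP//B3LYP-D3(BJ)/def2-SVP in the gas phase.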